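Bonds to make and break, read off `c1cc(/[CH:8]=[CH:2]/[CH2:7][N:5]=[N+:6]=[N-:9])ccn1>>c1cc([C@@H:8]([N:9]=[N+:6]=[N-:5])[CH:2]=[CH2:7])ccn1`: N9-C8 forms and N5-C7 breaks. As drawn, from left to right, this step is a [3,3]-sigmatropic shift of an allylic azide (Winstein rearrangement).

Notes for later, so I can rebuild the step from the drawing alone. Read the reacting atoms as one chain of six: N9, N6, N5, C7, C2, C8. The new bond joins the two ends of that chain, N9 and C8, and the bond lost, N5-C7, is its middle link. One bond forms and one bond breaks, and both sides of the arrow hold the same atoms, so reactant and product are isomers. Between the carbons, C7-C2 rises to a double bond and C2-C8 drops to a single bond. N9-N6 and N6-N5 are drawn as double bonds on both sides of the arrow.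

Now what each reacting atom carries. In the reactant, C8 has one hydrogen, a double bond to C2, and the pyridine ring, attached through the ring carbon opposite the ring nitrogen. C2 has one hydrogen and no other group. C7 is a methylene carbon, with two hydrogens and the azide attached through N5. The double bond C8-C2 is drawn trans, with the ring on C8 and the azide-bearing C7 on C2. In the azide as drawn, N6 has the formal positive charge and N9, the free end, has the formal negative charge.

In the product, C8 has four different groups: one hydrogen, the pyridine ring, N9 of the azide, and C2. It is a stereocentre, drawn with one defined configuration. C2 and C7 now make a vinyl group ending in a methylene, and the ring is attached to C8, one atom away from that double bond. In the azide, N6 keeps the formal positive charge, and N5, now the free end, has the formal negative charge. The pyridine ring has the same atoms and the same bonds on both sides.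

Net, the azide group has moved from the end carbon C7 to the ring-bearing carbon C8, attached now by its other terminal nitrogen.

A bond's progress is the share made of its change in Wiberg bond order from end to end of the path; the energies, electronic, in the gas phase, at B3LYP-D3(BJ)/def2-SVP, count from the minimum at the reactant end of the path. The barrier comes to 26.0 kcal/mol, the reaction energy to +4.1 kcal/mol. At the saddle point N9-C8 measures 2.12 Å (bond order 0.35) and N5-C7 measures 2.22 Å (bond order 0.29). The 47 steps of its class, computed alike, have a median of 53% for how far the two forming and breaking bonds have come at the saddle point, and eight of ten lie between 50% and 54%; here it is 54% on the mean: this step lies at the upper edge of that span, within a point of its end. Of these steps the half with a reaction energy of +3.7 kcal/mol or under has its saddle points at a median of 50%, the other half at 54%: in this class the bonds have come less far at the saddle points of the less uphill steps; this step is of the more uphill half. Three classes computed alike, in the order of their median reaction energies, each with that median and with the median of how far the bonds have come at its saddle points: 39 steps of the kind a [2+2] cycloaddition of a ketene with an alkyne to a cyclobutenone: -40.0 kcal/mol, 42%; 44 steps of the kind an uncatalysed four-centre hydrosilylation of an imine: -28.9 kcal/mol, 46%; this step's own class, 47 steps: +3.7 kcal/mol, 53%. Of every 100 steps of this step's class 0 have the bond in N9-C8's place further along at the saddle point, 94 the one in N5-C7's place, and in 6 the two are level or no call can be made; in this step N5-C7 is the further along. In this step's class the bonds have come within 3 points of the class's median in eight of ten or more of the steps: so much to allow for on a next step of the class; less far the less uphill that next step is.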